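`O=[C:4]=[CH:6]Br.COC(OC)[CH:8]=[O:3]>>COC(OC)[C@@H:8]1[C@H:6](Br)[C:4](=O)[O:3]1`

`O=[C:4]=[CH:6]F.COC(OC)[CH:8]=[O:3]>>COC(OC)[C@H:8]1[C@@H:6](F)[C:4](=O)[O:3]1`

One class holds both reactions shown: taken from left to right as drawn, either one is a [2+2] cycloaddition of a ketene with a carbonyl compound to a beta-lactone.

Same in both the bromo member and the fluoro member: the aldehyde partner, dimethoxyacetaldehyde, with C8 as its carbonyl carbon and O3 as its carbonyl oxygen, and the full set of bond changes. On the left-hand side, the aldehyde stands beside bromoketene in the bromo member and beside fluoroketene in the fluoro member. In each ketene, C4 is the central carbon, carrying its own oxygen, and C6 is the terminal carbon, carrying one hydrogen and the halogen. The right-hand side of each reaction is a single molecule, built on a four-membered ring of C4, C6, C8 and O3. Two bonds are new there: C6-C8 forms between the ketene's terminal carbon and the aldehyde carbon, and C4-O3 forms between the ketene's central carbon and the aldehyde oxygen. Two double bonds are gone: C6-C4 drops to a single bond, and C8-O3 drops to a single bond. The one group that changes between members is the halogen: bromine in the bromo member, fluorine in the fluoro member. On both sides it sits on C6, itself an atom whose bonds change; in the ring, C6 is bonded to both C4 and C8.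

A difference of 1.0 kcal/mol or less is too close to call; above that, the lower reaction energy is the more negative or less positive one; the four reaction energies are electronic energies, computed for the gas phase; a reaction energy is, for both members, the difference between the separate, relaxed molecules of the two sides, left-hand side subtracted from right-hand side; the four numbers rest on the structures optimised at B3LYP-D3(BJ)/def2-SVP.

The reaction energies at M06-2X/def2-TZVP are -37.2 kcal/mol (the bromo member) and -46.2 kcal/mol (the fluoro member); the difference comes to 9.0 kcal/mol, and the lower value belongs to the fluoro member.

For the reaction energy at ωB97M-V/def2-TZVP the calculation returns -39.0 kcal/mol for the bromo member and -47.4 kcal/mol for the fluoro member; the two differ by 8.4 kcal/mol, with the fluoro member the lower.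

Subtracting the bromo member's reaction energy from the fluoro member's gives the energy of a formal exchange: the fluoro member's reaction forwards, the bromo member's backwards.

The bromo member's reaction energy shifts by -1.8 kcal/mol between M06-2X/def2-TZVP and ωB97M-V/def2-TZVP; the fluoro member's shifts by -1.2 kcal/mol: the difference goes from -9.0 kcal/mol to -8.4 kcal/mol, a change of 0.6 kcal/mol.

The count for this class covers 461 pairs built from 357 reactions: this change of level shifts a reaction energy by 1.6 kcal/mol and the difference within a pair by 0.3 kcal/mol, median sizes; in eight pairs out of ten the difference changes by at most 0.5 kcal/mol; a lower member can be named at M06-2X/def2-TZVP in 388 pairs: at ωB97M-V/def2-TZVP the same member is lower in 384, the other in none, and the call is too close in 4; this pair is one of the pairs counted for the class.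

Given a further pair from this class, take the difference as it stands at M06-2X/def2-TZVP and use that value at ωB97M-V/def2-TZVP: eight pairs out of ten stay within 0.5 kcal/mol; of the 388 ranked pairs the ranking survives in 384; one reaction energy alone shifts by 1.6 kcal/mol in the median, at least double the 0.3 kcal/mol of a difference; agreement between the two settings is counted; the accuracy of either level is a separate matter.

For this pair the rule is off by 0.6 kcal/mol, a miss outside the 0.5 kcal/mol that covers eight pairs in ten; at M06-2X/def2-TZVP as at ωB97M-V/def2-TZVP, the lower reaction energy belongs to the fluoro member.

How often such an estimate holds was counted on some computed cases of the class; for further cases it may hold less often.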